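The 2-furyl member: `C[N+:9](C)([O-:2])[CH2:6][C:1]#[C:4]c1ccco1>>C[N:9](C)[O:2][C:4](c1ccco1)=[C:1]=[CH2:6]`

The cyclopentyl member: `C[N+:9](C)([O-:2])[CH2:6][C:1]#[C:4]C1CCCC1>>C[N:9](C)[O:2][C:4](C1CCCC1)=[C:1]=[CH2:6]`

Each of the two reactions drawn here, read from left to right, is a [2,3] shift of propargylamine N-oxides to O-allenyl hydroxylamines.

The single change between the two structures is one group. The 2-furyl member carries a furan ring, five atoms with one ring oxygen, and the cyclopentyl member carries a saturated ring of five carbons. That group stands directly on C4, the alkyne carbon where the new bond forms. The rest of each reactant is the same: an amine oxide whose N9 bears two methyl groups, the negatively charged O2 and the methylene carbon C6, with C6 joined to the alkyne carbon C1 and C1 triply bonded to C4. N9 carries the positive charge. In both reactions C4-O2 forms and C6-N9 breaks. The link between O2 and N9 stays in place, and the oxygen ends up bridging N9 and C4. C1-C6 rises to a double bond. C4-C1, triple in the reactant, is double in the product. Each product is an allene running C6, C1, C4, with a methylene end at C6. C4 carries the changed group and O2, and O2 is bonded to N9, now a neutral nitrogen with its two methyl groups.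

No lower barrier is named where the two lie within 1.0 kcal/mol; no structure is optimised anew for either level: the geometries are those of B3LYP-D3(BJ)/def2-SVP; either member's barrier starts from the reactant at its lowest located minimum; all barriers here are electronic energies in the gas phase.

The barriers at M06-2X/def2-TZVP are 26.9 kcal/mol for the 2-furyl member and 25.3 kcal/mol for the cyclopentyl member; the gap is 1.6 kcal/mol, and the lower barrier is the cyclopentyl member's.

At ωB97M-V/def2-TZVP one finds a barrier of 24.5 kcal/mol for the 2-furyl member and of 22.5 kcal/mol for the cyclopentyl member; between the two lies a gap of 2.0 kcal/mol, the cyclopentyl member being the lower.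

The 2-furyl member's barrier moves by -2.4 kcal/mol from M06-2X/def2-TZVP to ωB97M-V/def2-TZVP, the cyclopentyl member's by -2.8 kcal/mol; with its sign, as the cyclopentyl member's barrier less the 2-furyl member's, the gap reads -1.6 kcal/mol and then -2.0 kcal/mol: a move of 0.4 kcal/mol.

Among 46 counted pairs that 36 reactions of the class form, by size, the median move is 1.4 kcal/mol for a barrier and 0.2 kcal/mol for a gap, and eight gaps of ten move by 0.3 kcal/mol or less; taken over the 22 pairs whose gap is called at M06-2X/def2-TZVP: the same order at ωB97M-V/def2-TZVP in 18, the other order in none, too close to call in 4; this pair is one of those counted.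

As for a further pair of this class, the gap at M06-2X/def2-TZVP stands for the gap at ωB97M-V/def2-TZVP, give or take 0.3 kcal/mol in eight cases of ten; a barrier by itself moves by 1.4 kcal/mol in the median, at least twice as far as a gap (0.2 kcal/mol); none of these numbers says how accurate either level is.

The gap of this pair moves by 0.4 kcal/mol, which lies beyond the 0.3 kcal/mol that covers eight cases of ten; and the order stands: the lower barrier is the cyclopentyl member's at M06-2X/def2-TZVP and at ωB97M-V/def2-TZVP.

How often such an estimate holds was counted on some computed cases of the class; for further cases it may hold less often.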